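In `[CH:5]#[N+:3][NH-:2]` three atoms stand in a row: the carbon C5, which carries one hydrogen, the central nitrogen N3 with a formal positive charge, and the end nitrogen N2, which carries one hydrogen and a formal negative charge. In `FC(F)(F)c1ccc([C:8]#[CH:1])cc1` a triple bond joins C8 and C1. C8 sits on a benzene ring, C1 carries only a hydrogen, and a trifluoromethyl group stands on the ring carbon opposite to C8.

Which bonds must change to reach `FC(F)(F)c1ccc(-[c:8]2[cH:5][n:3][nH:2][cH:1]2)cc1`? C5-C8 forms and N2-C1 forms. The carbon that bears the aryl group is thus joined to the carbon end of the three-atom partner, and the unsubstituted alkyne carbon to the nitrogen that keeps its hydrogen. The product as drawn holds a ring of five members next to the benzene ring.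

What shape does the passage take? At the saddle point the reacting atoms C5, N3, N2, C1 and C8 form a ring of five atoms. That saddle point and the minima on both sides of it were optimised at B3LYP-D3(BJ)/def2-SVP in the gas phase. Every other level named below is a single point on those structures.

How high is the climb, and how does the number differ between these levels for this one saddle point? A convention is needed here: energies are given in electronic energy at B3LYP-D3(BJ)/def2-SVP in the gas phase, unless something else is named, and a barrier is counted from the separated molecules.

What does a change of basis set do while the method is kept? Here going from B3LYP-D3(BJ)/def2-SVP to B3LYP-D3(BJ)/def2-TZVP//B3LYP-D3(BJ)/def2-SVP, in electronic energy in the gas phase, raises the barrier, counted from the separated molecules, by 2.0 kcal/mol.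

And the related level that goes with another basis set? For this one, going from B3LYP-D3(BJ)/def2-SVP to B3LYP/6-31G(d)//B3LYP-D3(BJ)/def2-SVP, in electronic energy in the gas phase, raises the barrier, counted from the separated molecules, by 4.0 kcal/mol (this shift includes the effect of dropping the dispersion correction).

What of the second hybrid with the triple-zeta basis set? In that case going from B3LYP-D3(BJ)/def2-SVP to PBE0-D3(BJ)/def2-TZVP//B3LYP-D3(BJ)/def2-SVP, in electronic energy in the gas phase, moves the barrier, counted from the separated molecules, by 0.8 kcal/mol, which counts as about the same.

One level remains. For it, going from B3LYP-D3(BJ)/def2-SVP to ωB97X-D/def2-SVP//B3LYP-D3(BJ)/def2-SVP, in electronic energy in the gas phase, raises the barrier, counted from the separated molecules, by 2.3 kcal/mol.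

Now the barriers themselves, in the same order of levels. At its own geometry level the step has a barrier of 6.5 kcal/mol in electronic energy above the separated molecules at B3LYP-D3(BJ)/def2-SVP in the gas phase. The first single point yields a barrier of 8.6 kcal/mol in electronic energy above the separated molecules at B3LYP-D3(BJ)/def2-TZVP//B3LYP-D3(BJ)/def2-SVP in the gas phase. Next comes a barrier of 10.5 kcal/mol in electronic energy above the separated molecules at B3LYP/6-31G(d)//B3LYP-D3(BJ)/def2-SVP in the gas phase. The third single point puts the step at a barrier of 7.3 kcal/mol in electronic energy above the separated molecules at PBE0-D3(BJ)/def2-TZVP//B3LYP-D3(BJ)/def2-SVP in the gas phase. The fourth single point leaves a barrier of 8.9 kcal/mol in electronic energy above the separated molecules at ωB97X-D/def2-SVP//B3LYP-D3(BJ)/def2-SVP in the gas phase.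

What does closing the ring give back? The geometry's own level finds a -109.9 kcal/mol reaction energy in electronic energy between the separate, relaxed molecules of the two sides at B3LYP-D3(BJ)/def2-SVP in the gas phase. On the same structures the calculation has a -101.7 kcal/mol reaction energy in electronic energy between the separate, relaxed molecules of the two sides at B3LYP-D3(BJ)/def2-TZVP//B3LYP-D3(BJ)/def2-SVP in the gas phase. Then comes a -105.1 kcal/mol reaction energy in electronic energy between the separate, relaxed molecules of the two sides at B3LYP/6-31G(d)//B3LYP-D3(BJ)/def2-SVP in the gas phase. After that stands a -114.3 kcal/mol reaction energy in electronic energy between the separate, relaxed molecules of the two sides at PBE0-D3(BJ)/def2-TZVP//B3LYP-D3(BJ)/def2-SVP in the gas phase. The series closes with a -118.6 kcal/mol reaction energy in electronic energy between the separate, relaxed molecules of the two sides at ωB97X-D/def2-SVP//B3LYP-D3(BJ)/def2-SVP in the gas phase.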